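At the reactant end of the path no bond has started to change, and the molecule is `[N-]=[N+]=NC/C=C/C1OCCO1`. The whole step, with labels on the reacting atoms, is `C1COC(/[CH:6]=[CH:8]/[CH2:2][N:5]=[N+:9]=[N-:3])O1>>C1COC([C@@H:6]([N:3]=[N+:9]=[N-:5])[CH:8]=[CH2:2])O1`.

The step drawn here, read from left to right, is a [3,3]-sigmatropic shift of an allylic azide (Winstein rearrangement).

What does the reactant hold? It holds a five-membered ring of three carbons and two oxygens, and on the carbon between the two oxygens a chain of three carbons. In that chain C6 is the carbon attached to the ring, C8 is its neighbour, and C2 is the methylene end. C6 and C8 share the double bond, drawn trans. C2 carries the azide through N5, and the azide runs on through N9 to N3, the terminal nitrogen. N9 bears the formal positive charge and N3 the formal negative one.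

Which bonds must change? The reacting atoms make one chain: C6, C8, C2, N5, N9, N3. N3-C6 is the new bond, and it joins the two ends of that chain. N5-C2 breaks. One bond forms and one breaks. C2-C8 rises to a double bond, and C8-C6 drops to a single bond. The two nitrogen-nitrogen bonds, N3-N9 and N9-N5, are each drawn double on both sides of the arrow.

What stands at the far side of the arrow? The product is `[CH2:2]=[CH:8][C@H:6]([N:3]=[N+:9]=[N-:5])C1OCCO1`, an isomer of the reactant. Its azide has changed ends: N3 is now the nitrogen on carbon, and N5 is the terminal nitrogen with the formal negative charge. N9 bears the formal positive charge on both sides. C8 and C2 now form a vinyl group on C6.

What sits on the reacting atoms? C6 bears one hydrogen and the ring carbon on both sides of the arrow. In the product it has four different groups, the hydrogen, the ring carbon, N3 and C8, and it is drawn with a defined configuration. C8 bears one hydrogen and C2 two hydrogens, on both sides. The two ring oxygens stand on the atom next to C6. The ring is the one group other than hydrogen on any of the reacting atoms, and it stands on C6.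

Counted from the minimum at the reactant end of the path, the energies are electronic, at B3LYP-D3(BJ)/def2-SVP in the gas phase; how far a bond has come is measured by the share made of its change in Wiberg bond order from end to end of the path. 23.8 kcal/mol is the barrier, -0.4 kcal/mol the reaction energy. The saddle point has N3-C6 at 2.11 Å (bond order 0.35) and N5-C2 at 2.11 Å (bond order 0.36).

The 47 steps of its class, computed alike, have a median of 53% for how far the two forming and breaking bonds have come at the saddle point, and eight of ten lie between 50% and 54%; here it is 50% on the mean: this step lies at the lower edge of that span, within a point of its end. Up to a reaction energy of +3.7 kcal/mol, their median, these steps make up the less uphill half, with saddle points at a median of 50%; the other half at 54%: in this class the bonds have come less far at the saddle points of the less uphill steps; this step is of the less uphill half. Beside two other classes computed alike, from the most downhill on, each with its median reaction energy and the median of how far the bonds have come at its saddle points: 88 steps of the kind an allylboration of an aldehyde: -35.9 kcal/mol, 38%; 195 steps of the kind a rearrangement of an isocyanide to a nitrile: -19.3 kcal/mol, 61%; this step's own class, 47 steps: +3.7 kcal/mol, 53%.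

In 0 of every 100 steps of this step's class the bond that stands in N3-C6's place is further along at the saddle point than the one in N5-C2's, in 94 the other way round; in 6 the two are level or no call can be made; for this step no call can be made. On a next step of this step's class allow for 3 points to either side of the class's median: eight of ten or more of its steps lie within that; less far the less uphill that next step is.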